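Start with what the drawings give. The ethyl member is `CC/[CH:1]=[N+:9](/C)[CH2-:2].C[CH:6]=[CH2:3]>>CC[C@H:1]1[N:9](C)[CH2:2][C@@H:6](C)[CH2:3]1`, and the hydrogen member is `C[N+:9](=[CH2:1])[CH2-:2].C[CH:6]=[CH2:3]>>C[N:9]1[CH2:1][CH2:3][C@@H:6](C)[CH2:2]1`. In both, N9 carries a methyl group and sits between C1 and C2, and propene brings C3 and C6, with its methyl group on C6. The only difference is the group on C1: an ethyl group in one member, a hydrogen in the other. C1 is itself a reacting atom: it gains the new bond C1-C3, while C2-C6 forms at the other end. C1-N9 drops to a single bond, and C3-C6 drops to a single bond. Each product holds a five-membered ring.

From the structures one would expect the ethyl group to lend C1 a little electron density, which should help the addition slightly. The forecaster reasoned that the ethyl group would also get in the way at the forming C1-C3 bond. It expected C1 to need more distortion than a bare methylene would as it turned from flat to tetrahedral. The forecaster thought that the flexible ethyl group could rotate away from the alkene, and it reasoned that this would limit the penalty. The forecaster judged that these penalties would outweigh the electronic help, and it expected the hydrogen member to have the lower barrier.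

Unless something else is named, barriers are counted from the separated molecules and given in electronic energy, in the gas phase, at ωB97M-V/def2-TZVP//B3LYP-D3(BJ)/def2-SVP. The blind forecast that the hydrogen member would have the lower barrier holds: the barrier in electronic energy above the separated molecules at ωB97M-V/def2-TZVP//B3LYP-D3(BJ)/def2-SVP in the gas phase for the ethyl member, 2.4 kcal/mol, is higher than that for the hydrogen member, 0.1 kcal/mol. As to the size, the blind forecast of 1.5 kcal/mol for the gap by which the hydrogen member would lie below the other, both barriers taken in electronic energy above the separated molecules at ωB97M-V/def2-TZVP//B3LYP-D3(BJ)/def2-SVP in the gas phase, came out 0.8 kcal/mol too small, which counts as a hit. In the calculation, the barrier in electronic energy above the separated molecules at ωB97M-V/def2-TZVP//B3LYP-D3(BJ)/def2-SVP in the gas phase of the ethyl member lies 2.3 kcal/mol above that of the hydrogen member.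

Now the transition states. By bond order is meant the Wiberg bond order in the IAO basis, by charge the IAO charge, at B3LYP-D3(BJ)/def2-SVP. Each member's transition state is exo, with five reacting atoms in the ring. Begin with the bond on the changed carbon and its partner at the other end: C1-C3 and C2-C6 are about equally far along at the transition state of the ethyl member, and at the transition state of the hydrogen member, C1-C3 and C2-C6 are about equally far along. Along the path as a whole, the transition state is early in both members. Back on the carbon that carries the change, the charge on C1 at the transition state of the hydrogen member, -0.30 e, is more negative than that at the transition state of the ethyl member, -0.12 e. For the remaining quantities, the two members are about the same in the mean share of their change in bond order that the two forming bonds have made, the charge on C2, the charge on C3, the charge on C6 and the synchronicity, all at the transition state.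

The step ends in the two rings: the reaction energy in electronic energy between the separate, relaxed molecules of the two sides at ωB97M-V/def2-TZVP//B3LYP-D3(BJ)/def2-SVP in the gas phase for the ethyl member, -71.4 kcal/mol, is higher than that for the hydrogen member, -73.4 kcal/mol. Finally, for my own reference, the barrier in electronic energy above the separated molecules at B3LYP-D3(BJ)/def2-SVP in the gas phase for the ethyl member, -1.0 kcal/mol, is higher than that for the hydrogen member, -2.7 kcal/mol.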